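Which bonds change in the step `COC(=O)[C@@:5]12[C@@H](OC)C[C@@H:8]([CH:7]=[CH:2]1)[O:3][C:4]2=O>>COC(=O)[C:5]1=[CH:2][CH:7]=[CH:8]C[C@@H]1OC.O=[C:4]=[O:3]`, and how high is its barrier?

The step drawn here, read from left to right, is a retro-Diels-Alder loss of carbon dioxide from the bicyclic adduct of a 2-pyrone and an alkene.

The bonds to be broken are C5-C4 and C8-O3, and the step makes no bond between atoms that were apart. The reactant `COC(=O)[C@:5]12[CH:2]=[CH:7][C@H:8](C[C@@H]1OC)[O:3][C:4]2=O` is a bicyclic lactone with C5 and C8 as its bridgeheads. Three bridges of two atoms each link them. One is the alkene unit, with C2 joined to C5 and C7 joined to C8. One is the lactone unit, with the carbonyl carbon C4 joined to C5 and the ring oxygen O3 joined to C8. The third is a carbon chain, with a methoxy-bearing carbon on C5 and a methylene on C8. Any two of these bridges close a six-membered ring. C5 carries no hydrogen, and its fourth bond goes to a methyl ester group. C8, C7 and C2 each carry one hydrogen.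

Breaking C5-C4 and C8-O3 releases the lactone bridge as carbon dioxide, `O=[C:4]=[O:3]`, in which O3-C4 rises to a double bond beside the carbonyl double bond of C4. In the carbocycle, C5-C2 rises to a double bond, C2-C7 drops to a single bond and C7-C8 rises to a double bond. New in the product `COC(=O)[C:5]1=[CH:2][CH:7]=[CH:8]C[C@@H]1OC` is the conjugated diene of its six-membered carbocycle, with the ester group on the diene carbon C5 and the methylene on the diene carbon C8.

The two barriers told here count from the reactant at its lowest located minimum; in this class one molecule passes through the saddle point; all at B3LYP-D3(BJ)/def2-SVP in the gas phase, the geometries and harmonic frequencies too. The zero-point energy is the vibrational energy left at absolute zero; the saddle point's share less the starting point's is added to the electronic barrier. -2.5 kcal/mol: that is the correction of this step, whose barrier is 27.8 kcal/mol in electronic energy and 25.3 kcal/mol with zero-point energy. Over 413 counted steps of the class: a median correction of -2.6 kcal/mol, -2.7 kcal/mol to -2.4 kcal/mol for four in five; this step's correction lies inside that range. With only the electronic barrier of a further step in hand: take off 2.6 kcal/mol, keep 0.2 kcal/mol as margin; at least four of five counted steps lay inside. Applied here the rule yields 25.2 kcal/mol, the calculation 25.3 kcal/mol; that leaves 0.1 kcal/mol, which is inside the margin.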